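`C[CH:1](C)[CH3:2].[H]/[N:9]=[CH:3]/N`

Notes to self, reading the drawing: two methyl groups sit on C1, right next to C2, and an amino group sits on C3, next to N9: `C[CH:1](C)[CH3:2].[H]/[N:9]=[CH:3]/N>>C[C:1](C)=[CH2:2].N[CH2:3][NH2:9]`. In this step, as in every member of its class, a carbon-hydrogen bond forms, a hydrogen-nitrogen bond forms, two carbon-hydrogen bonds break, a carbon-carbon single bond becomes a double bond and a carbon-nitrogen double bond becomes a single bond; the members are steps that start from two molecules, all from a public data set and recomputed here. Membership goes by the changing bonds and by which of them share an atom, not by what else the molecules bear; the largest member has 9 non-hydrogen atoms. The alkane is isobutane, `C[CH:1](C)[CH3:2]`: C1 is its central carbon and carries H1, and C2 is one of its three methyl carbons, carrying H2 beside two further hydrogens. The other molecule is formamidine, `[H]/[N:9]=[CH:3]/N`: C3 carries one hydrogen and is doubly bonded to N9, which carries one hydrogen of its own. Isobutane gives up H1 and H2 from neighbouring carbons: C1-H1 breaks and C2-H2 breaks. Both hydrogens land on the two ends of the formamidine double bond: H1-C3 forms and H2-N9 forms. C1-C2 rises to a double bond, and C3-N9 drops to a single bond. At the saddle point the reacting atoms C1, C2, H2, N9, C3 and H1 form a ring of six atoms. New in the products: isobutene, `[CH2:2]=[C:1](C)C`, has its double bond between C1 and a methylene end at C2; methanediamine, `N[CH2:3][NH2:9]`, has two hydrogens and two amino groups on C3, and N9 is now one of those amino groups. Both barriers count from the separated molecules, at B3LYP-D3(BJ)/def2-SVP in the gas phase, with geometries and harmonic frequencies of that level; in this class two molecules meet at the saddle point. Vibrations keep half a quantum each even at absolute zero: the zero-point energy; its change on the way to the saddle point goes into the barrier. A correction of -3.2 kcal/mol leads from this step's barrier of 50.3 kcal/mol in electronic energy to 47.1 kcal/mol with zero-point energy. 43 steps counted for the class: a median correction of -3.1 kcal/mol, four in five between -3.8 kcal/mol and -2.5 kcal/mol; this step's correction lies inside that range. Taking 3.1 kcal/mol off the electronic barrier of each of these steps gave the one with zero-point energy to within 0.7 kcal/mol in at least four cases in five: the margin to keep. Tried on this step: 50.3 kcal/mol with 3.1 kcal/mol taken off comes to 47.2 kcal/mol; the calculation gives 47.1 kcal/mol: 0.1 kcal/mol off, inside the margin. On the same geometries the more reliable ωB97M-V/def2-TZVP gives this step an electronic barrier of 59.1 kcal/mol.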